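The bonds to be made in `C[C:8](C)=[S+:9][O-:6].CC(=O)N(C)C[C:2]#[CH:3]>>CC(=O)N(C)C[C:2]1=[CH:3][O:6][S:9][C:8]1(C)C` join C8 to C2 and O6 to C3, and no bond is drawn as broken. One reactant is built around a chain of three atoms. C8 carries two methyl groups and is double-bonded to S9, S9 bears a formal positive charge, and O6, singly bonded to S9, bears a formal negative charge. The chain has a carbon at one end and an oxygen at the other. The second reactant is a terminal alkyne: C3 carries a hydrogen, and C2, triple-bonded to C3, carries a methylene group. That methylene group stands on an amide nitrogen, which also bears a methyl group and an acetyl group. As the two new bonds form, C8-S9 drops to a single bond and C2-C3 drops to a double bond. The product contains a new five-membered ring that holds three carbons, one sulfur and one oxygen. In that ring C8 has four single bonds, C3 bears an oxygen in addition to its hydrogen, and S9 and O6 carry no formal charge.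

We have computed 36 reactions of this reaction's class ourselves and counted them into a card (the numbers of one class's reactions, counted together); as drawn, each of them is a 1,3-dipolar cycloaddition of a sulfine (a thiocarbonyl oxide) to an alkyne; without exception they pair a thiocarbonyl S-oxide with a terminal alkyne; of each the card counts the path that bonds the substituted carbon of the alkyne to the carbon end of the dipole. Electronic energies throughout, at ωB97M-V/def2-TZVP//B3LYP-D3(BJ)/def2-SVP in the gas phase; barriers are measured from the separated molecules. The card's barriers: median 22.4 kcal/mol; eight in ten from 17.3 kcal/mol to 25.4 kcal/mol. As an estimate for a member left out, the median of the others has a mean absolute error of 3.2 kcal/mol; for 31% of the members it lies within two kcal/mol. Without this reaction in the count the card's median, its estimate, is 21.8 kcal/mol. The barrier that the calculation finds for this reaction is 23.4 kcal/mol. Among the card's barriers this one lies inside the span that holds eight of ten. Estimate and calculation lie 1.6 kcal/mol apart, the estimate too low; on the mean the card errs by 3.2 kcal/mol, so this miss is the smaller. At the saddle point, eight of ten of the card's reactions show C8-C2 at 2.26 Å to 2.40 Å; estimate 2.31 Å, calculation 2.33 Å; eight of ten of the card's reactions show O6-C3 at 1.99 Å to 2.11 Å; estimate 2.05 Å, calculation 2.04 Å.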